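Student: From the drawn structures alone, how high would you put the barrier of this step, and what does the saddle point look like?

Tutor: Let me show you what a forecaster thought who had the structures and nothing else. The reactant is `O=CC(=O)CCC(=O)O`, and the products are `O=CC1(O)CC1` and `O=C=O`; with labels the step reads `O=C[C:5](C[CH2:2][C:4](=O)[OH:6])=[O:1]>>O=C[C:5]1([OH:1])C[CH2:2]1.O=[C:4]=[O:6]`. Between the two drawings C2-C5 forms, O1-H6 forms, C2-C4 breaks and O6-H6 breaks.

The forecaster thought at once of an acid giving up carbon dioxide while its proton goes over to a ketone oxygen. It reasoned that no enol could take up the electrons here, and it reasoned that a three-membered ring would have to be built in its place. C2 was expected to take on carbanion-like character with no conjugating group attached to it. The forecaster argued that the neighbouring aldehyde group should make C5 a better target for C2. It thought that this help would be limited, since C2 would have to keep some bonding to C4 while bending toward C5. From all this the forecaster expected a high barrier.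

On the proton, the forecaster reasoned that protonating O1 should activate C5. It pictured the remaining carboxylate-like fragment as the one that would release carbon dioxide. H6 was therefore expected to be largely transferred at the saddle point, with O6-H6 expected to be well stretched. The heavy atoms were thought to dominate the motion at that point, so C2-C4 should be strongly elongated. With a proton thought to be transferred and a carbon-carbon bond thought to be mostly broken, the forecaster judged the transition state to be late.

Bond orders (Wiberg, IAO basis) and IAO charges are ours, at B3LYP-D3(BJ)/def2-SVP on the geometries of the RGD1 data set. The saddle point and the energies are that set's own: electronic energies at B3LYP-D3/TZVP in the gas phase, each side as the set optimised it, each molecule on its own. The set assigned the saddle point to this reaction with a trained classifier, and it reports no path followed from it at a DFT level.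

Take the geometry before the energies. In the optimised saddle point the reacting atoms form a ring of six atoms, made up of H6, O6, C4, C2, C5 and O1. For the breaking carbon-carbon bond the calculation has C2-C4 at 1.95 Å at the transition state. The forecast of 2.20 Å for C2-C4 was 0.25 Å too long. Its counterpart, the new ring bond, appears as C2-C5 at 1.96 Å. Now the proton: the acid's own bond to it shows up as O6-H6 at 1.28 Å. On that distance, the forecast of 1.50 Å for O6-H6 was 0.22 Å too long. On the other side of H6 the structure has O1-H6 at 1.13 Å.

Bond orders tell how much of each bond there is in this one picture. Among the forming bonds, the bond order of O1-H6 at the transition state, 0.49, is larger than that of C2-C5, 0.38. Among the breaking ones, the bond order of C2-C4 at the transition state, 0.51, is larger than that of O6-H6, 0.36. The two carbon-oxygen bonds of the ring change as well: there is C4-O6 with a bond order of 1.47 at the transition state, and C5-O1 with a bond order of 1.32.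

How far has each bond come? For the carbon framework, C2-C5 has made 41% of its change in bond order, and C2-C4 has made 47% of its change in bond order. For the two bonds to H6, O1-H6 has made 57% of its change in bond order, and O6-H6 has made 57% of its change in bond order. Over the whole set, the four forming and breaking bonds have made 50% of their change in bond order on average, and the calculation assigns a synchronicity of 0.91 at the transition state. As to where the saddle point lies between the two sides, the blind forecast that the transition state would be late does not hold: the transition state is central.

The energies remain. The step comes with a reaction energy of 10.5 kcal/mol. For the way back there is a reverse barrier of 45.9 kcal/mol above the separate products. In the forward direction the computed result is a barrier of 56.5 kcal/mol above the reactant. Against that figure, the blind forecast of 74.0 kcal/mol for the barrier was 17.5 kcal/mol too high.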